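The bonds that have to be broken in `CO[C:10]1=[CH:7][CH2:6][S:4](=O)(=O)[CH2:3][CH:2]=[CH:8]1>>CO/[C:10]([CH:7]=[CH2:6])=[CH:8]/[CH:2]=[CH2:3].O=[S:4]=O` are C6-S4 and C3-S4. The step drawn here, read from left to right, is a cheletropic loss of sulfur dioxide from a 2,7-dihydrothiepine 1,1-dioxide to a hexa-1,3,5-triene whose middle double bond is cis along the chain. The reactant `CO[C:10]1=[CH:7][CH2:6][S:4](=O)(=O)[CH2:3][CH:2]=[CH:8]1` is a seven-membered ring of six carbons and one sulfur, running C10, C7, C6, S4, C3, C2, C8 and back to C10. S4 bears two oxo oxygens and is bonded to the methylene carbons C6 and C3. Each of these carbons bears two hydrogens; C6 is joined to C7 and C3 to C2, and C7 and C2 each bear one hydrogen. The ring's double bonds are C7-C10 and C8-C2. C10 bears a methoxy group and is joined to C8 by a single bond. With C6-S4 and C3-S4 broken, the ring is open, and S4 with its two oxygens becomes sulfur dioxide, `O=S=O`. In the triene `[CH2:3]=[CH:2]/[CH:8]=[C:10](\[CH:7]=[CH2:6])OC`, C6-C7 rises to a double bond, and so do C10-C8 and C2-C3. C7-C10 drops to a single bond, and so does C8-C2. C6 and C3 now end the chain as methylene carbons. Barriers from the reactant at its lowest located minimum, in electronic energy, in the gas phase, on geometries optimised at B3LYP-D3(BJ)/def2-SVP. Between B3LYP-D3(BJ)/def2-SVP and ωB97M-V/def2-TZVP this step's barrier moves by +17.5 kcal/mol: from 19.6 kcal/mol to 37.1 kcal/mol. In its class 137 steps are computed alike, median move +16.9 kcal/mol; eight of ten of those steps lie between +16.2 kcal/mol and +17.3 kcal/mol: this step lies over the upper end of that span. Take the barrier at B3LYP-D3(BJ)/def2-SVP of a next step computed alike and add the median of its class; the barrier at ωB97M-V/def2-TZVP should lie within 0.7 kcal/mol of that: it held in eight of ten or more of these steps. For this step the sum of 19.6 kcal/mol and the median is 36.5 kcal/mol; the barrier at ωB97M-V/def2-TZVP is 37.1 kcal/mol, 0.6 kcal/mol away, within the allowance; without the median the distance is 17.5 kcal/mol; the allowance is the longer of the span's two sides from the median, so a step beyond the end nearer the median can still lie within the allowance. The 137 steps counted include this step.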